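`O=[N+]([O-])/[CH:7]=[CH:9]/[CH:8]=[CH2:4].C[C:3](C)=[CH:5]C=O`

The nitro group stands on C7 of `O=[N+]([O-])/[CH:7]=[CH:9]/[CH:8]=[CH2:4]`, at one end of the chain C7, C9, C8, C4, and the other end, C4, is a bare methylene. In `C[C:3](C)=[CH:5]C=O`, C3 bears two methyl groups and its neighbour C5 bears the formyl group. The product as drawn is `C[C:3]1(C)[CH2:4][CH:8]=[CH:9][C@@H:7]([N+](=O)[O-])[C@H:5]1C=O`. Two new bonds form, C4-C3 and C7-C5, and a six-membered ring closes. C8-C9 rises to a double bond, and C4-C8 drops to a single bond, as do C9-C7 and C3-C5.

As drawn, from left to right, this step is a Diels-Alder reaction.

The forecaster reasoned that both partners would be poor in electrons and that the frontier orbital gap would be wide. The forecaster thought that building a quaternary centre at C3 would cost a lot of energy. Both effects should push the barrier up. The forecaster reasoned that turning pi bonds into sigma bonds would release energy. It argued that the quaternary carbon and the lost conjugation of both partners would reduce that gain.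

The setting, unless another is named: electronic energy, ωB97M-V/def2-TZVP//B3LYP-D3(BJ)/def2-SVP, the gas phase, with a barrier measured from the separated molecules. The calculation arrives at a barrier of 20.9 kcal/mol at ωB97M-V/def2-TZVP//B3LYP-D3(BJ)/def2-SVP in the gas phase, in electronic energy, above the separated molecules. The blind forecast of 31.0 kcal/mol for the barrier in electronic energy above the separated molecules at ωB97M-V/def2-TZVP//B3LYP-D3(BJ)/def2-SVP in the gas phase lies 10.1 kcal/mol over the calculated value.

Zero-point energy is the vibrational energy that a molecule retains even in its lowest state. With that term included, the step has a barrier of 23.1 kcal/mol at ωB97M-V/def2-TZVP//B3LYP-D3(BJ)/def2-SVP in the gas phase, in electronic energy with zero-point energy, above the separated molecules. Enthalpy comes next, with a barrier of 22.0 kcal/mol at ωB97M-V/def2-TZVP//B3LYP-D3(BJ)/def2-SVP in the gas phase, in enthalpy, above the separated molecules. Free energy brings a barrier of 37.2 kcal/mol at ωB97M-V/def2-TZVP//B3LYP-D3(BJ)/def2-SVP in the gas phase, in free energy (harmonic, 1 atm), above the separated molecules. Treating the low modes separately gives a barrier of 37.8 kcal/mol at ωB97M-V/def2-TZVP//B3LYP-D3(BJ)/def2-SVP in the gas phase, in free energy (low modes after Grimme, 1 atm), above the separated molecules. The standard state comes last, with a barrier of 35.3 kcal/mol at ωB97M-V/def2-TZVP//B3LYP-D3(BJ)/def2-SVP in the gas phase, in free energy (harmonic, 1 M), above the separated molecules and a barrier of 35.9 kcal/mol at ωB97M-V/def2-TZVP//B3LYP-D3(BJ)/def2-SVP in the gas phase, in free energy (low modes after Grimme, 1 M), above the separated molecules.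

The other starting point is the complex that the two partners form. Counted from there, the same saddle point has a barrier of 25.1 kcal/mol at ωB97M-V/def2-TZVP//B3LYP-D3(BJ)/def2-SVP in the gas phase, in electronic energy, above the complex of the two partners. Its free-energy counterpart is a barrier of 30.0 kcal/mol at ωB97M-V/def2-TZVP//B3LYP-D3(BJ)/def2-SVP in the gas phase, in free energy (harmonic, 1 atm), above the complex of the two partners. At the geometry level, counted from the complex of the two partners the barrier in electronic energy at B3LYP-D3(BJ)/def2-SVP in the gas phase is 6.0 kcal/mol higher than counted from the separated molecules. Keep basis-set superposition in mind: with a double-zeta basis, partners that sit close use each other's basis functions, so the complex and the saddle point both come out a few kcal/mol too low relative to the separated molecules.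

The path ends with a -36.5 kcal/mol reaction energy at ωB97M-V/def2-TZVP//B3LYP-D3(BJ)/def2-SVP in the gas phase, in electronic energy, between the minima at the two ends of the path. The geometry level has a -30.1 kcal/mol reaction energy at B3LYP-D3(BJ)/def2-SVP in the gas phase, in electronic energy, between the minima at the two ends of the path. The step also has a -41.3 kcal/mol reaction energy at ωB97M-V/def2-TZVP//B3LYP-D3(BJ)/def2-SVP in the gas phase, in electronic energy, between the separate, relaxed molecules of the two sides. The blind forecast of -20.0 kcal/mol for the reaction energy in electronic energy between the separate, relaxed molecules of the two sides at ωB97M-V/def2-TZVP//B3LYP-D3(BJ)/def2-SVP in the gas phase lies 21.3 kcal/mol over the calculated value.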